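`CC(C)(C)[CH:3]=[N+:7]=[N-:5].C[C:1]#[C:2]Br>>CC(C)(C)[C@@H:3]1[N:7]=[N:5][C:2](Br)=[C:1]1C`

`COC(=O)[CH:3]=[N+:7]=[N-:5].C[C:1]#[C:2]Br>>COC(=O)[C@@H:3]1[N:7]=[N:5][C:2](Br)=[C:1]1C`

As drawn, from left to right, either reaction is a 1,3-dipolar cycloaddition of a diazo compound to an alkyne.

Same in both reactions: the alkyne partner and the diazo unit. The alkyne has C1 and C2 joined by a triple bond, with a methyl group on C1 and a bromine on C2. The diazo unit is the chain C3, N7, N5, with a positive formal charge on N7 and a negative one on N5; C3 carries one hydrogen. Two bonds form in both reactions: C3-C1 and N5-C2. Nothing breaks as drawn. In the same step, C3-N7 drops to a single bond and C1-C2 drops to a double bond. The one thing changed is the group on C3: a tert-butyl group in the tert-butyl member, a methoxycarbonyl group, joined through its carbonyl carbon, in the methoxycarbonyl member. Note for later: this group sits directly on a reacting atom, as C3 is one end of the new bond to C1. Each product is an uncharged five-membered ring running C3, N7, N5, C2, C1, with one double bond between N7 and N5 and another between C2 and C1. Bromine stays on C2, methyl on C1, and C3 is now a ring carbon carrying its hydrogen and the varied group.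

The barriers are given in electronic energy, all of them at B3LYP-D3(BJ)/def2-SVP; both members' barriers are counted from the separated molecules; a gap is called only where it is larger than 1.0 kcal/mol; one set of geometries, from the gas phase, serves both media.

In the gas phase, the tert-butyl member has a barrier of 13.5 kcal/mol and the methoxycarbonyl member one of 16.6 kcal/mol; the gap is 3.1 kcal/mol, and the lower barrier is the tert-butyl member's.

For the tert-butyl member the barrier in a conductor-like polarizable continuum model of toluene is 13.7 kcal/mol, for the methoxycarbonyl member it is 17.5 kcal/mol: the tert-butyl member has the lower barrier, by 3.8 kcal/mol.

Between the gas phase and the conductor-like model of toluene the two barriers move by +0.2 kcal/mol (the tert-butyl member) and +0.9 kcal/mol (the methoxycarbonyl member); the methoxycarbonyl member's barrier less the tert-butyl member's makes a gap of +3.1 kcal/mol before the change and of +3.8 kcal/mol after, a move of 0.7 kcal/mol.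

Across 406 counted pairs of 379 reactions in this class, a single barrier moves by a median of 0.9 kcal/mol, the gap of a pair by a median of 0.3 kcal/mol, signs left aside; eight of ten gaps stay within 0.7 kcal/mol; where the gap is called in the gas phase, in 281 pairs, the order holds in the conductor-like model of toluene in 261, turns in none and is too close to call in 20; this pair is among those counted.

As for a further pair of this class, the gap in the gas phase carries over to the conductor-like model of toluene as it is, within 0.7 kcal/mol in eight cases of ten; against a gap's 0.3 kcal/mol, a barrier's own median move is 0.9 kcal/mol: twice as much or more; these numbers leave aside how near the continuum model comes to the truth.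

The gap of this pair moves by 0.7 kcal/mol, which lies within the 0.7 kcal/mol that covers eight cases of ten; the tert-butyl member has the lower barrier in the gas phase and in the conductor-like model of toluene alike: the order holds.

How often such an estimate holds was counted on some computed cases of the class; for further cases it may hold less often.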